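Which groups sit on the reacting atoms of `COC(=O)[C:5](/[CH:9]=[N:4]/c1ccccc1OC)=[N+:3]=[N-:2]>>COC(=O)[c:5]1[cH:9][n:4](-c2ccccc2OC)[n:2][n:3]1`? C5 carries the methyl ester group and has two further neighbours: the diazo unit, joined through N3 with N2 at its end, and the imine carbon C9. C9 bears one hydrogen and is double-bonded to N4. N4 bears the aryl ring, a phenyl group with a methoxy group on the carbon next to the point of attachment.

How are these atoms linked in the reactant? They form an open chain, which reads N2, N3, C5, C9, N4 from end to end. As drawn, N3 has a formal positive charge and N2 a formal negative charge. The two ends of the chain, N2 and N4, share no bond.

What has to change to reach the product `COC(=O)[c:5]1[cH:9][n:4](-c2ccccc2OC)[n:2][n:3]1`? N4-N2 forms, and it is the one new bond of the step. The product ring has five atoms: C5, C9, N4, N2 and N3. N4-C9 and C9-C5, drawn as a double and a single bond in the reactant, are ring bonds of the triazole in the product. N3-N2, drawn as a double bond in the reactant, is likewise a ring bond there. No bond is broken as drawn, and the formal charges are gone from the product. The ester group stays on C5, the aryl ring on N4 and the hydrogen on C9, and reactant and product are isomers.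

How high is the barrier of this step?

Energies are electronic, at B3LYP-D3(BJ)/def2-SVP; the barrier is counted from the minimum at the reactant end of the path; each number in a solvent rests on single points at the gas-phase geometries and is set against the gas phase; 0.5 kcal/mol or less counts as about the same. The calculation finds a barrier of 5.5 kcal/mol in the gas phase for the step from the diazo imine to the triazole.

The conductor-like model raises the barrier by 0.4 kcal/mol in acetonitrile and raises it by 0.2 kcal/mol in toluene: both count as about the same as in the gas phase. SMD lowers the barrier by 0.1 kcal/mol in acetonitrile and lowers it by 0.4 kcal/mol in toluene: both count as about the same as in the gas phase. For toluene SMD leaves the barrier 0.6 kcal/mol below the conductor-like model's, the larger of the two gaps between the models.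

Which atoms does the charge count cover?

Charges are IAO charges. The labelled atoms are, as drawn, the ester-bearing carbon C5, the diazo nitrogens N3 and N2, the imine carbon C9 and the imine nitrogen N4, and the bonds that change at them are N4-N2, which forms, and C9-C5, N4-C9 and N3-N2, whose bond orders change. Signs aside, the labelled atoms bear 0.23 e less charge at the transition state than at the reactant end of the path. In every 100 steps computed alike whose labelled atoms bear over 0.10 e less charge, signs aside, at the transition state, acetonitrile in the conductor-like model lowers the barrier in 31, raises it in 34 and leaves it about the same in 35: this step belongs to the 35 with about the same barrier; in SMD acetonitrile leaves this step's barrier about the same.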